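The forecaster thought first of a loss of molecular hydrogen from a single carbon. The reactant is `C1O[C@H]2C[C@@H]1C2`, with labels `C1[C@H]2C[C@@H]1[CH2:5][O:9]2`. C5 is a methylene carbon that carries H5a and H5b and is bonded to the ring oxygen O9. Between reactant and products C5-H5a breaks, C5-H5b breaks and H5a-H5b forms. The products are drawn as `C1[C@H]2C[C@@H]1[C-:5]=[O+:9]2` and `[H][H]`, with a formal negative charge on C5 and a formal positive charge on O9.

How high would the barrier be? The forecaster reasoned that turning a saturated ether carbon into a carbene and hydrogen should cost a great deal of energy. It thought that a lone pair on O9 would ease this cost, and that the bicyclic cage would work against that help. The forecaster judged that the reverse reaction would need a climb of its own, since the oxygen should make the carbene a weaker electrophile. The forecaster expected the forward barrier to be the two contributions added.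

What would the transition state look like? The forecaster argued that a step costing so much energy should have a late transition state, with the hydrogen molecule almost made. H5a-H5b was therefore expected to be only a little longer than in hydrogen itself.

And C5-H5a? The forecaster expected an unsymmetrical arrangement, in which one hydrogen would stay near the carbon and the other would be much further out. The forecaster could not tell from the labels which hydrogen would play which part. It assumed that H5a would be the more detached one, and it hedged that guess toward a middle value.

The data set of Grambow, Pattanaik and Green reports no path followed down from this saddle point; it checked that the motion of the imaginary mode fits the bonds that change. The saddle point and the energies at ωB97X-D3/def2-TZVP are the set's: electronic energies in the gas phase, each side as the set optimised it, the molecules of a side together as one complex. Ours, at B3LYP-D3(BJ)/def2-SVP on the set's geometries, are the bond orders (Wiberg, IAO basis), the IAO charges and any energy named at that level.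

How long is the new bond at the saddle point? In the three-membered ring of reacting atoms the optimised structure has H5a-H5b at 0.95 Å at the transition state, set against H5a-H5b at 0.75 Å in the products' complex. The blind forecast of 0.90 Å for H5a-H5b at the transition state was 0.05 Å too short, which counts as a hit.

Where does H5a stand with respect to its carbon? The reactant has C5-H5a at 1.09 Å in the reactant, and the saddle point has C5-H5a at 1.24 Å at the transition state. On this distance, the forecast of 1.55 Å for C5-H5a was 0.31 Å too long.

What of the other hydrogen? C5-H5b at the transition state, 1.78 Å, is longer than C5-H5a, 1.24 Å. The bond orders say the same of the pair: the bond order of C5-H5b at the transition state, 0.50, is smaller than that of C5-H5a, 0.58. The charges tell the two hydrogens apart as well. H5a goes from H5a with a charge of 0.12 e in the reactant to H5a with a charge of 0.16 e at the transition state. For its neighbour the calculation finds H5b with a charge of 0.12 e in the reactant and H5b with a charge of -0.08 e at the transition state. The bond to oxygen appears as O9-C5 with a bond order of 1.20.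

What kind of stationary point is this? The vibrational analysis shows a single imaginary frequency of 1117i cm-1.

How high is the climb? The two sides differ by a reaction energy of 74.8 kcal/mol. The way back has a reverse barrier above the products' complex that comes to 19.1 kcal/mol. In the forward direction the computed result is a 93.9 kcal/mol barrier above the reactant. The blind forecast of 98.0 kcal/mol for the barrier was 4.1 kcal/mol too high.

How far have the bonds come at the saddle point? By shares of bond order, H5a-H5b has made 36% of its change in bond order at the transition state, and C5-H5a has made 39% of its change in bond order. C5-H5b has made 48% of its change in bond order. On average the three forming and breaking bonds stand at 41% of their change in bond order. As to the position of the saddle point, the blind forecast that the transition state would be late does not hold: the saddle point is central.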